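`CC1(C=O)CC[C:3](=[O+:9][O-:6])[CH2:5]C1`

Start with the drawing. The molecule is built on a six-membered carbon ring. Ring atom C3 carries the carbonyl oxide group: O9 is bound to C3, and O6 stands at the end of the chain. Right next to C3 you find C5, a methylene carbon that holds H5. Elsewhere on the ring, one carbon bears a methyl group and an aldehyde group.

Here is the step as drawn: `CC1(C=O)CC[C:3](=[O+:9][O-:6])[CH2:5]C1>>C[C@]1(C=O)CC[C:3]([O:9][OH:6])=[CH:5]C1`

The step drawn here, read from left to right, is a 1,4-shift of a hydrogen from the syn alkyl group of a carbonyl oxide to its end oxygen.

What has to change? H5-C5 breaks and H5-O6 forms. C5-C3 rises to a double bond, and C3-O9 drops to a single bond. Now put the open questions to yourself. How high is the barrier to this shift? Does the number depend on the kind of energy you quote? And from which point do you count?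

Here the level is ωB97M-V/def2-TZVP//B3LYP-D3(BJ)/def2-SVP in the gas phase, energies are told in electronic energy and a barrier is measured from the reactant at its lowest located minimum, save where something else is named.

For this saddle point, the calculation finds a 15.5 kcal/mol barrier in electronic energy above the reactant at its lowest located minimum at ωB97M-V/def2-TZVP//B3LYP-D3(BJ)/def2-SVP in the gas phase.

Now take the kinds of energy one at a time. The first rung of the ladder is a 12.8 kcal/mol barrier in electronic energy with zero-point energy above the reactant at its lowest located minimum at ωB97M-V/def2-TZVP//B3LYP-D3(BJ)/def2-SVP in the gas phase. Next comes a 12.5 kcal/mol barrier in enthalpy above the reactant at its lowest located minimum at ωB97M-V/def2-TZVP//B3LYP-D3(BJ)/def2-SVP in the gas phase. What about free energy? Here you meet a 13.3 kcal/mol barrier in free energy (harmonic, 1 atm) above the reactant at its lowest located minimum at ωB97M-V/def2-TZVP//B3LYP-D3(BJ)/def2-SVP in the gas phase.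

What do you do with the soft vibrations? The treatment of low modes after Grimme gives each vibration an entropy between that of a harmonic oscillator and that of a free rotor, closer to the rotor the softer the vibration, while zero-point energy and enthalpy stay harmonic. That treatment brings you to a 13.1 kcal/mol barrier in free energy (low modes after Grimme, 1 atm) above the reactant at its lowest located minimum at ωB97M-V/def2-TZVP//B3LYP-D3(BJ)/def2-SVP in the gas phase.

And the standard state? The harmonic route now gives a 13.3 kcal/mol barrier in free energy (harmonic, 1 M) above the reactant at its lowest located minimum at ωB97M-V/def2-TZVP//B3LYP-D3(BJ)/def2-SVP in the gas phase. The route after Grimme gives a 13.1 kcal/mol barrier in free energy (low modes after Grimme, 1 M) above the reactant at its lowest located minimum at ωB97M-V/def2-TZVP//B3LYP-D3(BJ)/def2-SVP in the gas phase.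

Now turn to the starting point of the count. Up to here, every barrier has been counted from the reactant at its lowest located minimum. The path itself begins at a minimum of its own, at its reactant end. Counted from that point, you have a 14.3 kcal/mol barrier in electronic energy above the minimum at the reactant end of the path at ωB97M-V/def2-TZVP//B3LYP-D3(BJ)/def2-SVP in the gas phase.

Where does the step lead? It ends with the former H5 on O6 and a double bond in the ring.

The step has a -19.3 kcal/mol reaction energy in electronic energy between the minima at the two ends of the path at B3LYP-D3(BJ)/def2-SVP in the gas phase.

The step has a -21.7 kcal/mol reaction energy in electronic energy between the minima at the two ends of the path at ωB97M-V/def2-TZVP//B3LYP-D3(BJ)/def2-SVP in the gas phase.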